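Seeing `C[C@@](O)([CH:7]=[CH2:1])CC[C@H]1[C@@]2(CCCC(C)([C@H]2CC=C1C)C)C.C1CCCC([C:8]#[N+:4][O-:5])C1>>O[C@@](C)(CC[C@@H]1C(=CC[C@@H]2C(C)(CCC[C@]21C)C)C)[C@@H:7]1[O:5][N:4]=[C:8](C2CCCCC2)[CH2:1]1`, the forecaster judged the alkene unactivated and expected no strong electronic acceleration. The drawing shows a cycloaddition of a nitrile oxide to a terminal alkene. The forecaster had the drawings, the bonds that change, the method and the questions, but no number.

In the drawing, C1 is the terminal methylene carbon of the alkene, and C7 carries the tertiary carbon with the hydroxyl group. C8 of the nitrile oxide bears the cyclohexyl ring and is bonded to N4, which carries O5. C1-C8 and C7-O5 form, C1-C7 turns into a single bond, and the C8-N4 triple bond becomes a double bond. The product holds a new five-membered ring with one nitrogen and one oxygen in it.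

What should fix the height of the barrier? The forecaster reasoned that the main cost would lie in bending the linear dipole and pyramidalising the alkene carbons. It thought the tertiary hydroxyl group next to C7 would stabilise the transition state through contact with the developing oxygen of the dipole. The forecaster argued that the separated reactants would have no share in that contact. It weighed these terms and concluded with one figure for the barrier.

How should the forming bonds compare at the saddle point? The forecaster pictured an early transition state. It expected C1-C8 to be the shorter of the two and C7-O5 to remain longer. It reasoned that the substituted carbon C7 and the oxygen end of the dipole would bond later.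

How high does the barrier lie, then? The energies and structures come from a neural network potential named OrbMol v2. The potential approximates ωB97M-V with def2-TZVPD. A small network trained on like steps at the potential's target DFT level corrected geometries and energies alike. Barriers count from the separated molecules, as gas-phase electronic energy. For this step the computation gives an activation barrier of 10.2 kcal/mol. The blind forecast of 10.5 kcal/mol for the barrier ended up 0.3 kcal/mol too high. The path began from a single starting conformer.

What separates the two sides of the step? The energy balance is a reaction energy that comes to -52.0 kcal/mol between the isolated, relaxed molecules of both sides.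

What do the bonds look like at the transition state? Wiberg bond orders and charges come from GFN2-xTB. The forming bonds show a bond order of 0.26 for C1-C8 at the saddle and a bond order of 0.18 for C7-O5. Within the alkene and the dipole stand a bond order of 1.70 for C1-C7, a bond order of 2.12 for C8-N4 and a bond order of 1.34 for N4-O5.

And the distances? The optimised product has C1-C8 of length 1.50 Å in the path's last minimum and a C7-O5 distance of 1.45 Å at the path's product end. The saddle point has a C1-C8 distance of 2.18 Å. The guess of 2.22 Å for C1-C8 was 0.04 Å too long. The new carbon-oxygen bond comes in with a C7-O5 separation of 2.30 Å at the saddle. The guess of 2.40 Å for C7-O5 ended up 0.10 Å too long. The drawing leaves out a hydrogen bond from a hydroxyl hydrogen of the substrate to O5, present at the start and at the transition state.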